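The forecaster could see the two drawn structures, the list of bonds that change, and the method to be used. It saw no energy, no distance and no geometry from the calculation. The starting material is `[H]/N=[C:4](/N)[CH2:5][CH:3]=[O:7]`, an amidine carbon C4 attached through the methylene C5 to the aldehyde carbon C3, which carries O7. The product is `[H]/N=[C:4](/N)[O:7][CH:3]=[CH2:5]`, where C4 now sits on O7 and the vinyl group ends in C5. Reading one drawing against the other, C4-O7 forms and C5-C4 breaks. C5-C3 rises to a double bond, and C3-O7 drops to a single bond. The amidine carbon simply moves from one end of a three-atom chain to the other, so the reacting atoms C4, C5, C3 and O7 close a ring of four atoms at the transition state.

From these structures the forecaster reasoned that a plain saturated carbon would make such a shift only with great difficulty. It thought that the amidine carbon should travel in the manner of an acyl group moving between carbon and oxygen. The forecaster argued that the two nitrogen lone pairs would steady positive character on C4 while it is in transit. It pictured the negative counterpart spread over C5, C3 and O7, and it expected this split of charge to bring the barrier down. The forecaster judged that the four-membered ring and the need to cut a carbon-carbon single bond would still keep the climb demanding. For the geometry, it expected the breaking bond to be stretched somewhat further than the forming bond. The forecaster reasoned that the product carbon-oxygen bond should be the shorter of the two finished bonds, so that these distances would describe a central transition state.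

Now to the computed path, starting with the geometry. The starting structure has C5-C4 measuring 1.53 Å at the reactant end of the path. The optimised saddle point has C5-C4 measuring 2.31 Å at the transition state. On this distance, the forecast of 2.05 Å for C5-C4 is 0.26 Å shorter than the calculated value. The new bond is the other side of the ring, and the same structure shows C4-O7 measuring 2.07 Å. The forecast of 1.90 Å for C4-O7 is 0.17 Å shorter than the calculated value. For reference, the finished bond ends up as C4-O7 measuring 1.39 Å at the product end of the path.

Distances alone do not tell how much bonding is left, and for that a convention is needed: by bond order is meant the Wiberg bond order in the IAO basis, by charge the IAO charge, at B3LYP-D3(BJ)/def2-SVP. The migrating carbon is tied to its two neighbours by a bond order of 0.27 for C5-C4 at the transition state and a bond order of 0.28 for C4-O7. Along the three-atom chain the calculation finds a bond order of 1.39 for C5-C3 and a bond order of 1.51 for C3-O7. Counted as progress, C5-C4 has made 72% of its change in bond order, while C4-O7 has made 30% of its change in bond order. As for the sequence, along the path C5-C4 changes before C4-O7, and the path runs in one stage. Averaging the pair, the two forming and breaking bonds have made 51% of their change in bond order on average at the transition state. Regarding where the saddle point lies between the two ends, the blind forecast that the transition state would be central holds: this is a central transition state.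

What remains is the price of getting there. A word on the bookkeeping: energies are given in electronic energy at ωB97M-V/def2-TZVP//B3LYP-D3(BJ)/def2-SVP in the gas phase, unless something else is named, and a barrier is counted from the minimum at the reactant end of the path. The two ends of the path are separated by a reaction energy of 12.5 kcal/mol in electronic energy between the minima at the two ends of the path at ωB97M-V/def2-TZVP//B3LYP-D3(BJ)/def2-SVP in the gas phase. Getting C4 across the ring costs a barrier in electronic energy above the minimum at the reactant end of the path at ωB97M-V/def2-TZVP//B3LYP-D3(BJ)/def2-SVP in the gas phase that comes to 74.1 kcal/mol. Set against that figure, the blind forecast of 42.0 kcal/mol for the barrier in electronic energy above the minimum at the reactant end of the path at ωB97M-V/def2-TZVP//B3LYP-D3(BJ)/def2-SVP in the gas phase lies 32.1 kcal/mol under the calculated value.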